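What does this adduct do in this step, and how far is the barrier of such a step corrected?

Start with the drawing: `COC(=O)C[N+:4]([BH3-:7])=[C:1](C)C>>COC(=O)C[N:4]([BH2:7])[CH:1](C)C`. On the left, N4 has three neighbours. One is a methylene carbon that carries the methyl ester group. One is C1, joined to N4 by a double bond and bearing two methyl groups. The third is B7, which holds three hydrogens, one of them named H7. N4 carries a positive formal charge and B7 a negative one.

The step drawn here, read from left to right, is a hydride shift from boron to carbon in the Lewis adduct of a borane and an imine. The step starts from the Lewis adduct of the borane and the imine, and the B-N bond stays; the saddle point and the path are computed here for that adduct alone, in the gas phase.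

Now follow H7. The B7-H7 bond breaks and the new bond H7-C1 forms. B7 and C1 are both bonded to N4, so the hydrogen moves between two neighbours of one nitrogen. C1 is the carbon of the double bond, and C1-N4 drops to a single bond. In the product, C1 is a saturated carbon bearing the former H7, B7 holds two hydrogens, and N4 is drawn with single bonds to its three neighbours. Both formal charges are gone.

In this class one molecule passes through the saddle point; its barriers here are measured from the reactant at its lowest located minimum, at B3LYP-D3(BJ)/def2-SVP, gas phase, on that level's own geometries and harmonic frequencies. No vibration is ever at rest; what all of them keep at absolute zero is the zero-point energy, and its change enters the barrier. This step's barrier is 26.0 kcal/mol in electronic energy and 24.8 kcal/mol with zero-point energy: a correction of -1.2 kcal/mol. The corrections of 108 counted steps of the class have a median of -1.4 kcal/mol; four fifths lie from -1.7 kcal/mol to -0.9 kcal/mol; the step told here lies inside that range. Take 1.4 kcal/mol off a further step's electronic barrier to estimate its barrier with zero-point energy; of the class's counted steps at least four in five lay within the margin, 0.5 kcal/mol. What the median correction gives here, 24.6 kcal/mol, misses the computed 24.8 kcal/mol by 0.2 kcal/mol: inside the margin.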